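Notes to self on this rearrangement, starting from the drawing. The reactant `C[C:8](C)([CH:3]=O)[C@:6]1(C)C[C@@H:2]1C` is a cyclopropane. C6 is a ring carbon that carries a methyl group and the quaternary carbon C8. C8 holds two methyl groups and the aldehyde carbon C3. C2 is the ring carbon next to C6 and bears one methyl group and one hydrogen; an unlabelled methylene closes the small ring.

The product is `C[C:8](C)=[C:6](C)C[C@H:2](C)[CH:3]=O`. Reading across: the aldehyde carbon now sits on C2, the small ring is gone, and C6 and C8 are the two ends of an alkene with four carbon substituents. In bond terms, C2-C3 forms, C6-C2 breaks, C8-C3 breaks, and C6-C8 rises to a double bond. So the formyl group moves from C8 to C2 while the cyclopropane opens. At the saddle point the reacting atoms C2, C3, C8 and C6 form a ring of four atoms.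

The saddle point and the minima on both sides were optimised at B3LYP-D3(BJ)/def2-SVP; the other levels are single points on those geometries. Before any energy, the convention: energies are given in electronic energy at B3LYP-D3(BJ)/def2-SVP in the gas phase, unless something else is named, and a barrier is counted from the minimum at the reactant end of the path.

Questions for later reference. How high is the barrier for this formyl shift? What does the dispersion term do to it? What does going to the other level do?

Shifts come ahead of the absolute values. For the dispersion term, at B3LYP-D3(BJ)/def2-SVP, in electronic energy, the D3(BJ) dispersion term moves the barrier, counted from the minimum at the reactant end of the path, by 0.2 kcal/mol, which counts as about the same. For the remaining level, set against B3LYP-D3(BJ)/def2-SVP, M06-2X/def2-TZVP//B3LYP-D3(BJ)/def2-SVP raises the barrier, counted from the minimum at the reactant end of the path, by 5.5 kcal/mol, both in electronic energy in the gas phase.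

Now the barriers themselves, for the step from `C[C@H]1C[C@@]1(C)C(C)(C)C=O` to `CC(C)=C(C)C[C@H](C)C=O`: the barrier in electronic energy above the minimum at the reactant end of the path in the gas phase, always with the saddle point and the minima on both sides as optimised at B3LYP-D3(BJ)/def2-SVP, comes to 56.1 kcal/mol at B3LYP-D3(BJ)/def2-SVP, 55.8 kcal/mol at B3LYP/def2-SVP and 61.6 kcal/mol at M06-2X/def2-TZVP.

The reaction energies get their own paragraph. The geometry's own level yields a reaction energy in electronic energy between the minima at the two ends of the path at B3LYP-D3(BJ)/def2-SVP in the gas phase that comes to -11.3 kcal/mol. With the dispersion term left out, the calculation finds a reaction energy in electronic energy between the minima at the two ends of the path at B3LYP/def2-SVP//B3LYP-D3(BJ)/def2-SVP in the gas phase that comes to -13.4 kcal/mol. The third entry is a reaction energy in electronic energy between the minima at the two ends of the path at M06-2X/def2-TZVP//B3LYP-D3(BJ)/def2-SVP in the gas phase that comes to -7.0 kcal/mol.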